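As drawn, the reactant `C[N:9]([O:5]N)[C@@H:4](C)[NH2:2]` has its two central atoms, C4 and N9, joined by a single bond that stands unchanged in the product `C[N:9]([NH2:2])[C@H:4](C)[O:5]N`. C4 carries a methyl group, a hydrogen and the amino nitrogen N2. N9 carries a methyl group and the oxygen O5, which in turn bears a terminal amino group. Setting the two drawings side by side, the amino group and the aminooxy group have exchanged their places across the retained bond. Four bonds change: C4-N2 breaks and N9-O5 breaks, while N9-N2 forms and C4-O5 forms. The reacting atoms C4, N2, N9 and O5 make up a ring of four at the saddle point.

What would one expect from these structures alone? The forecaster reasoned that a four-centre exchange in so small a ring should be costly. The forecaster thought the nitrogen-oxygen bond weak and polarised, so that O5 could depart as the end of a partly anionic fragment. It reasoned that the methyl group on C4 should support positive charge at that carbon. The forecaster judged the amino group a poor leaving group from carbon, so the breaking of C4-N2 was expected to be the less advanced of the two. Such a polar saddle point was expected to keep the barrier below that of a purely synchronous exchange. The forecaster assumed that the two sides should differ little in energy, so that the barrier would owe nothing to a thermodynamic push.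

The geometry comes first. The calculation places N9-N2 at 1.74 Å and C4-O5 at 2.16 Å and C4-N2 at 1.68 Å and N9-O5 at 2.27 Å at the transition state. On the breaking bond at carbon: the forecast of 2.05 Å for C4-N2 was 0.37 Å too long. On the breaking bond at nitrogen: the forecast of 1.95 Å for N9-O5 was 0.32 Å too short.

Distances alone do not say how far each bond has changed, and for that a definition is needed: by bond order is meant the Wiberg bond order in the IAO basis, by charge the IAO charge, at B3LYP-D3(BJ)/def2-SVP on the data set's geometries. For the two breaking bonds the calculation gives the following shares: N9-O5 has made 85% of its change in bond order at the transition state, and C4-N2 has made 40% of its change in bond order. On these two bonds set against each other: the blind forecast that N9-O5 would be further along than C4-N2 at the transition state holds: at the transition state, C4-N2 is less advanced than N9-O5. The two forming bonds are just as unlike: N9-N2 has made 64% of its change in bond order at the transition state, and C4-O5 has made 19% of its change in bond order. The oxygen thus has little bonding to either neighbour in the ring, and the question is where its electrons are. The calculation finds -0.62 e on O5, beside 0.19 e on C4 and -0.09 e on N9. Averaged over the ring, the four forming and breaking bonds have made 52% of their change in bond order on average, and this is a central transition state.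

How high does this arrangement stand? The convention for the energies is this: barriers are counted from the reactant as the data set optimised it on its own; unless something else is named they are given in electronic energy, in the gas phase, at B3LYP-D3/TZVP. The energies are the RGD1 data set's own, at B3LYP-D3/TZVP; the set assigned the saddle point to this reaction with a trained classifier and reports no path followed from it at a DFT level; bond orders and charges are ours, at B3LYP-D3(BJ)/def2-SVP on the data set's geometries. The assignment of this saddle point to the exchange therefore rests on what that statement says and on nothing further. For the forward direction the calculation gives a 74.8 kcal/mol barrier in electronic energy at B3LYP-D3/TZVP in the gas phase (above the reactant as the data set optimised it on its own). On the height of the barrier: the blind forecast of 47.0 kcal/mol for the barrier in electronic energy at B3LYP-D3/TZVP in the gas phase (above the reactant as the data set optimised it on its own) was 27.8 kcal/mol too low. For the two sides set against each other, the calculation gives a reaction energy in electronic energy at B3LYP-D3/TZVP in the gas phase (between the molecules of the two sides, each as the data set optimised it on its own) that comes to -8.4 kcal/mol. At this level, the reaction is more downhill than the forecaster assumed. The way back from the product has a reverse barrier of 83.2 kcal/mol in electronic energy at B3LYP-D3/TZVP in the gas phase (above the product as the data set optimised it on its own).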